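From `C[C:3]1([OH:8])C[CH2:5]1.O=C[CH:7]=[O:4]>>C[C:3](C[CH2:5][CH:7](C=O)[OH:4])=[O:8]`: C5-C7 and O4-H8 have to form, C3-C5 and O8-H8 have to break. Sorted by what happens to the bonds, this step stands with steps that start from two molecules, from a public data set, recomputed alike, in which likewise a carbon-carbon bond forms, a hydrogen-oxygen bond forms, a carbon-carbon bond breaks, a hydrogen-oxygen bond breaks, a carbon-oxygen single bond becomes a double bond and a carbon-oxygen double bond becomes a single bond. The class takes in which changing bonds share an atom and leaves out all else in a structure; in size the members go up to 10 non-hydrogen atoms. One molecule is a cyclopropanol, with a three-membered ring of C3, C5 and one unlabelled methylene. C3 carries the methyl group and the hydroxyl oxygen O8, whose hydrogen is H8, and C5 is a ring methylene with two hydrogens. The other molecule is glyoxal, two formyl groups joined carbon to carbon. C7 and O4 make up one of its carbonyl groups, C7 has one hydrogen, and the second formyl group is bonded to C7. Neither molecule has a formal charge. C3-O8 rises to a double bond and C7-O4 drops to a single bond. At the saddle point the reacting atoms form a ring of six atoms: C3, O8, H8, O4, C7 and C5. The product is an open chain with no ring: C3 is a ketone carbon bearing the methyl group, C5 is a chain methylene bonded to C7, and C7 is an alcohol carbon bearing the hydroxyl group O4-H8, its hydrogen and the formyl group. Counted from the separated molecules: electronic energies, gas phase, geometries from B3LYP-D3(BJ)/def2-SVP throughout. This step's barrier is 20.6 kcal/mol at B3LYP/def2-SVP and 14.1 kcal/mol at B3LYP-D3(BJ)/def2-SVP: it moves by -6.5 kcal/mol. Its class, 119 steps computed alike, has a median of -6.4 kcal/mol for that change, with eight of ten from -8.1 kcal/mol to -5.0 kcal/mol: this step lies inside that span. In eight of ten or more of these steps the class's median, added to the barrier at B3LYP/def2-SVP, gave the barrier at B3LYP-D3(BJ)/def2-SVP to within 1.7 kcal/mol: on a next step of the class computed alike allow for that much. Taken as it is, this step's barrier at B3LYP/def2-SVP misses the one at B3LYP-D3(BJ)/def2-SVP by 6.5 kcal/mol; the sum with the median, 14.2 kcal/mol, is 0.1 kcal/mol off, within the allowance. This step belongs to the 119 steps counted.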